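In `C/[N:6]=[CH:9]/[CH:3]=[CH:8]\[O:2][C:1](=O)C1CCCC1>>C[N:6](/[CH:9]=[CH:3]\[CH:8]=[O:2])[C:1](=O)C1CCCC1`, N6-C1 has to be made and O2-C1 has to be broken: what else changes, and how high is the barrier?

The step drawn here, read from left to right, is a 1,5-shift of an acyl group from oxygen to nitrogen.

Take the reactant, `C/[N:6]=[CH:9]/[CH:3]=[CH:8]\[O:2][C:1](=O)C1CCCC1`, along its chain. A methyl group sits on N6, and N6 carries a double bond to C9. C9 bears one hydrogen and a single bond to C3. C3 bears one hydrogen and a double bond to C8. C8 bears one hydrogen and a single bond to O2. The five atoms N6, C9, C3, C8 and O2 thus make an open chain, with N6 at one end and O2 at the other.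

O2 is the ester oxygen of the molecule. It is joined to C1, and C1 carries a carbonyl oxygen and a cyclopentane ring. That ring has five carbons and is attached to C1 through one of them. None of its bonds changes, and C1 keeps both the ring and the carbonyl oxygen. What C1 exchanges is its partner at the end of the chain: O2-C1 breaks and N6-C1 forms.

The chain between these two ends changes as well, in the same step. C9-C3 rises to a double bond and C8-O2 rises to a double bond. N6-C9 drops to a single bond and C3-C8 drops to a single bond. No hydrogen changes its atom, and both structures are drawn uncharged.

The product, `C[N:6](/[CH:9]=[CH:3]\[CH:8]=[O:2])[C:1](=O)C1CCCC1`, is an amide: N6 now bears the methyl group, C9 and the acyl group, C9-C3 is the new double bond, and O2 is the oxygen of an aldehyde group at C8.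

Barriers from the reactant at its lowest located minimum, in electronic energy, in the gas phase, on geometries optimised at B3LYP-D3(BJ)/def2-SVP.

From B3LYP-D3(BJ)/def2-SVP to ωB97M-V/def2-TZVP this step's barrier goes from 11.8 kcal/mol to 14.4 kcal/mol: by +2.6 kcal/mol.

Eight of ten of the 106 steps of its class computed alike show a move between +1.3 kcal/mol and +3.1 kcal/mol, with a median of +2.3 kcal/mol: this step lies inside that span.

For a next step of this class computed alike: add the class's median to the barrier at B3LYP-D3(BJ)/def2-SVP and allow for 1.0 kcal/mol: in eight of ten or more of these steps the sum lay that near the barrier at ωB97M-V/def2-TZVP.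

For this step the sum is 14.1 kcal/mol and the barrier at ωB97M-V/def2-TZVP 14.4 kcal/mol: 0.3 kcal/mol apart, within the allowance; without the median added the miss is 2.6 kcal/mol; this step is one of the 106 steps counted.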